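`C/[N:3]=[N+:5](\C)[N-:8]C(=O)C(F)(F)F.CC[C:9]#[C:4]C`

The ring in which the bonds change has five atoms: N3, N5 and N8 from one molecule, C4 and C9 from the other. The reaction as drawn is `C/[N:3]=[N+:5](\C)[N-:8]C(=O)C(F)(F)F.CC[C:9]#[C:4]C>>CC[C:9]1=[C:4](C)[N:3](C)[N:5](C)[N:8]1C(=O)C(F)(F)F`. The molecule that brings the nitrogen atoms, `C/[N:3]=[N+:5](\C)[N-:8]C(=O)C(F)(F)F`, is an open chain of three nitrogens with a substituent on each. N3 carries a methyl group and is drawn with a double bond to N5. N5 carries another methyl group and the formal positive charge. N8, drawn with a single bond to N5, carries the formal negative charge and a trifluoroacetyl group, attached through its carbonyl carbon. The trifluoromethyl group stands on that carbonyl carbon, one atom away from N8 and outside the ring of reacting atoms.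

The partner, `CC[C:9]#[C:4]C`, is an open carbon chain with one triple bond. C4 and C9 are the two carbons of its triple bond; C4 carries a methyl group and C9 an ethyl group, and neither carbon bears a hydrogen.

The two ends of the nitrogen chain add across the triple bond. N3-C4 forms and N8-C9 forms in the same step, and these two new bonds close the ring. N3-N5 drops to a single bond, and C4-C9 drops to a double bond.

The product, `CC[C:9]1=[C:4](C)[N:3](C)[N:5](C)[N:8]1C(=O)C(F)(F)F`, is a neutral five-membered ring of three adjacent nitrogen atoms and two carbon atoms, drawn without formal charges. Going round it, the atoms run N3, N5, N8, C9, C4 and back to N3. All five ring atoms keep the groups they brought: a methyl group on N3, a methyl group on N5, the trifluoroacetyl group on N8, the ethyl group on C9 and a methyl group on C4. The ethyl group and the trifluoroacetyl group therefore stand on neighbouring ring atoms, as do the methyl groups of C4 and N3.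

36 reactions that we have computed ourselves make up a card of this reaction's class: each, as drawn, a 1,3-dipolar cycloaddition of an azimine to an alkyne, each with a path that joins its two ends; all of them pair an azimine with an internal alkyne or ethyne; this reaction, of which the same holds, is not among them. Energies are electronic energies at ωB97M-V/def2-TZVP//B3LYP-D3(BJ)/def2-SVP in the gas phase; a barrier counts from the separated molecules. The card's barriers have a median of 13.7 kcal/mol, which is the card's estimate for this reaction; eight of ten lie between 8.0 kcal/mol and 21.5 kcal/mol. How far such an estimate carries, the members show: left out in turn and given the median of the others, they are missed by 3.5 kcal/mol on the mean; for 53% of them the estimate lies within two kcal/mol. This reaction's barrier from the calculation itself is 13.5 kcal/mol. Against the card's middle eight tenths this barrier lies inside the span. The estimate missed by 0.2 kcal/mol, too high; that is smaller than the card's mean error of 3.5 kcal/mol. At the saddle point, N3-C4: between 2.08 Å and 2.20 Å in eight of ten of the card's reactions, 2.16 Å in their median, which is the estimate, 2.15 Å in the calculation, 0.01 Å apart; N8-C9: between 2.12 Å and 2.22 Å in eight of ten of the card's reactions, 2.19 Å in their median, which is the estimate, 2.20 Å in the calculation, 0.01 Å apart. The estimate has the two forming bonds equally long to within 0.03 Å; in the calculation N8-C9 is the longer. Judged by how far the bond changes have come, the transition state is early.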